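`CC(=O)[C@@H:1]1[CH:4]=[CH:2][CH2:9][N:7]=[N:6]1>>CC(=O)/[CH:1]=[CH:4]/[CH:2]=[CH2:9].[N:7]#[N:6]`

`C[C@H:1]1[CH:4]=[CH:2][CH2:9][N:7]=[N:6]1>>C/[CH:1]=[CH:4]/[CH:2]=[CH2:9].[N:7]#[N:6]`

Each of the two reactions drawn here, read from left to right, is a retro-Diels-Alder loss of dinitrogen from a 3,6-dihydropyridazine to a diene.

The two reactants differ at one position: the acetyl member carries an acetyl group on C1, where the methyl member carries a methyl group. Each molecule is a six-membered ring of four carbons and two nitrogens, in the sequence C1, C4, C2, C9, N7, N6, with a double bond between C4 and C2 and a double bond between N7 and N6. C9 is a methylene carbon, and C1 bears one hydrogen besides its group. In both members two bonds break, C1-N6 and C9-N7, and the ring opens. C1-C4 rises to a double bond, C2-C9 rises to a double bond, C4-C2 drops to a single bond, and N7-N6 becomes the triple bond of dinitrogen. The varied group stands on C1, an atom that loses a bond. The products of each member are dinitrogen, from N6 and N7, and a diene with the carbon chain C1, C4, C2, C9, which keeps the varied group on C1.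

Either member's barrier starts from the reactant at its lowest located minimum; gaps of 1.0 kcal/mol or less are left uncalled; the energies in both media rest on the geometries optimised in the gas phase; the numbers compared are electronic energies at B3LYP-D3(BJ)/def2-SVP. For the acetyl member the barrier in the gas phase is 6.6 kcal/mol, for the methyl member it is 8.4 kcal/mol; the acetyl member's is the lower by 1.8 kcal/mol. The barriers in a conductor-like polarizable continuum model of acetonitrile are 7.4 kcal/mol for the acetyl member and 10.3 kcal/mol for the methyl member: the two lie 2.9 kcal/mol apart, and the acetyl member has the lower barrier. From the gas phase to the conductor-like model of acetonitrile the acetyl member's barrier moves by +0.8 kcal/mol and the methyl member's by +1.9 kcal/mol; the gap, the methyl member's barrier less the acetyl member's, goes from +1.8 kcal/mol to +2.9 kcal/mol: a move of 1.1 kcal/mol. For the 315 pairs counted in this class, which 253 reactions make up, the median size of a barrier's move is 1.9 kcal/mol, that of a gap's move 0.4 kcal/mol; 0.8 kcal/mol or less is the move of eight gaps in ten; where the gap is called in the gas phase, in 144 pairs, the order holds in the conductor-like model of acetonitrile in 124, turns in 1 and is too close to call in 19; the count takes in this pair too. When a further pair of the class is taken up, take the gap in the gas phase as the estimate of the gap in the conductor-like model of acetonitrile, usually to within 0.8 kcal/mol; against a gap's 0.4 kcal/mol, a barrier's own median move is 1.9 kcal/mol: twice as much or more; how true the continuum model is lies outside these numbers. This pair's gap moves by 1.1 kcal/mol, beyond the allowance of 0.8 kcal/mol; the pair's order holds: the acetyl member has the lower barrier in the gas phase and in the conductor-like model of acetonitrile.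

How often such an estimate holds was counted on some computed cases of the class; for further cases it may hold less often.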